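`CC(C)(C)[N:5]=[N+:7]=[N-:6].COC[CH:2]=[CH2:4]>>COC[C@H:2]1[N:6]=[N:7][N:5](C(C)(C)C)[CH2:4]1`

`Fc1ccc([N:5]=[N+:7]=[N-:6])cc1.COC[CH:2]=[CH2:4]>>COC[C@H:2]1[N:6]=[N:7][N:5](c2ccc(F)cc2)[CH2:4]1`

Each of the two reactions drawn here, read from left to right, is a 1,3-dipolar cycloaddition of an azide to an alkene.

Same in both the tert-butyl member and the 4-fluorophenyl member: the alkene partner, `[CH2:4]=[CH:2]COC`, the methyl ether of allyl alcohol. Its double bond runs between C2 and C4. C4 is the terminal methylene end, and C2 carries the methoxymethyl group. Also the same: the azide chain, with N5 bearing the substituent, N7 in the middle with the formal plus charge, and N6 at the outer end with the formal minus charge.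

Bonds, once for both: N5-C4 forms and N6-C2 forms. That's two new bonds, one at each end of the azide chain and one at each end of the alkene. Nothing is drawn as breaking outright. C4-C2 drops to a single bond, and N5-N7 drops to a single bond.

The one change is the group on N5, an atom that gains a bond. In the tert-butyl member, `CC(C)(C)[N:5]=[N+:7]=[N-:6]`, N5 is attached to a carbon bearing three methyl groups. In the 4-fluorophenyl member, `[N-:6]=[N+:7]=[N:5]c1ccc(F)cc1`, N5 is attached to a benzene ring with a fluorine on the ring carbon para to N5.

Each product holds a five-membered ring. Going round it: C2, N6, N7, N5, C4, then back to C2. The ring's one double bond lies between N6 and N7, and the methoxymethyl group is on C2. The tert-butyl member's product, `COC[C@@H:2]1[CH2:4][N:5](C(C)(C)C)[N:7]=[N:6]1`, has the tert-butyl group on N5; the 4-fluorophenyl member's product, `COC[C@@H]1CN(c2ccc(F)cc2)N=N1`, has the 4-fluorophenyl group there.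

At 1.0 kcal/mol or less a gap counts as too close to call; the barriers are told in electronic energy, in the gas phase; the energies at both levels rest on the geometries optimised at B3LYP-D3(BJ)/def2-SVP; either member's barrier starts from the separated molecules.

For the tert-butyl member the barrier at B3LYP-D3(BJ)/def2-SVP is 14.3 kcal/mol, for the 4-fluorophenyl member it is 11.8 kcal/mol: the 4-fluorophenyl member has the lower one, by 2.5 kcal/mol.

At ωB97M-V/def2-TZVP the calculation gives 19.8 kcal/mol for the tert-butyl member and 17.7 kcal/mol for the 4-fluorophenyl member; between the two lies a gap of 2.1 kcal/mol, the 4-fluorophenyl member being the lower.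

The tert-butyl member's barrier moves by +5.5 kcal/mol from B3LYP-D3(BJ)/def2-SVP to ωB97M-V/def2-TZVP, the 4-fluorophenyl member's by +5.9 kcal/mol; the 4-fluorophenyl member's barrier less the tert-butyl member's makes a gap of -2.5 kcal/mol before the change and of -2.1 kcal/mol after, a move of 0.4 kcal/mol.

Taking the counted pairs of the class together, 490 pairs of 505 reactions, a gap moves by 0.4 kcal/mol in the median where a barrier moves by 6.2 kcal/mol (sizes alone), and by 0.8 kcal/mol or less in eight pairs of ten; the order that is called at B3LYP-D3(BJ)/def2-SVP, in 278 pairs, stands at ωB97M-V/def2-TZVP in 240, is turned round in none and is too close to call in 38; the count holds this pair too.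

Turning to a further pair of the class, carry the gap over from B3LYP-D3(BJ)/def2-SVP to ωB97M-V/def2-TZVP unchanged and allow 0.8 kcal/mol, which covers eight cases of ten; a single barrier is another matter: its median move, 6.2 kcal/mol, is at least twice the gap's, 0.4 kcal/mol; what is counted is how the change of level carries through a pair, not the error of either level.

The gap of this pair moves by 0.4 kcal/mol, which lies within the 0.8 kcal/mol of eight in ten; the 4-fluorophenyl member has the lower barrier at B3LYP-D3(BJ)/def2-SVP and at ωB97M-V/def2-TZVP alike: the order holds.

How often such an estimate holds was counted on some computed cases of the class; for further cases it may hold less often.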